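Both reactions share one partner, the aldehyde `O=CCc1ccco1`, and one plan of bonding: its carbonyl group adds across the two furan carbons that flank the ring oxygen. With the ethyl group in place the reaction is drawn as `CC[c:3]1o[cH:6][cH:2][cH:5]1.c1coc(C[CH:9]=[O:4])c1>>CC[C@:3]12O[C@H:6]([CH:2]=[CH:5]1)[C@@H:9](Cc1ccco1)[O:4]2`. C9 bonds to C6 and O4 bonds to C3, so two bonds form, C6-C9 and C3-O4. C9-O4 drops to a single bond, C6-C2 and C5-C3 each drop to a single bond, and C2-C5 rises to a double bond. The new ring holds six atoms: C3, C5, C2, C6, C9 and O4. The furan ring oxygen ends up as a bridge between C3 and C6. The one change is the group on C3: an ethyl group in `CC[c:3]1[cH:5][cH:2][cH:6]o1`, a methoxy group in `CO[c:3]1[cH:5][cH:2][cH:6]o1`. It sits directly on an atom that gains a bond, the new bond to O4, while C6 at the other end of the furan carries a hydrogen in both reactions. Three questions are open. How high is the barrier with each group? How long is each new bond at the transition state? How far has each bond come there, and how evenly?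

The setting, unless another is named: electronic energy, ωB97M-V/def2-TZVP//B3LYP-D3(BJ)/def2-SVP, the gas phase, with a barrier measured from the separated molecules. The members are compared by their exo transition states, and the endo ones are left out. For the change on C3, going from the ethyl member to the methoxy member lowers the barrier in electronic energy above the separated molecules at ωB97M-V/def2-TZVP//B3LYP-D3(BJ)/def2-SVP in the gas phase by 6.4 kcal/mol, from 19.7 kcal/mol to 13.3 kcal/mol. Each member has a transition state to inspect, and the place to begin is the carbon that carries the group. The bond in question there is the one from C3 to O4. C3-O4 at the transition state of the ethyl member, 2.06 Å, is shorter than that bond at the transition state of the methoxy member, 2.17 Å. At the other end of the furan, C6-C9 at the transition state of the ethyl member, 1.82 Å, and that bond at the transition state of the methoxy member, 1.82 Å, are about the same. Bond orders are Wiberg bond orders in the IAO basis, at B3LYP-D3(BJ)/def2-SVP. How far have the two forming bonds travelled between reactants and product? The mean share of their change in bond order that the two forming bonds have made at the transition state of the ethyl member, 52%, is larger than that at the transition state of the methoxy member, 46%. Which of the two is further along in each member? At the transition state of the ethyl member, C3-O4 is less advanced than C6-C9, and at the transition state of the methoxy member, C6-C9 is further along than C3-O4. How evenly do the two bonds change? The synchronicity at the transition state of the methoxy member, 0.58, is smaller than that at the transition state of the ethyl member, 0.71. As for the position of the saddle point along the path, the transition state is central in both members. The ethyl member ends at `CC[C@@]12C=C[C@@H](O1)[C@@H](Cc1ccco1)O2` and the methoxy member at `CO[C@]12C=C[C@H](O1)[C@H](Cc1ccco1)O2`, with the same ring of six atoms and the bridging oxygen in each. Where the two steps end in energy, the reaction energy in electronic energy between the separate, relaxed molecules of the two sides at ωB97M-V/def2-TZVP//B3LYP-D3(BJ)/def2-SVP in the gas phase for the methoxy member, -8.5 kcal/mol, is lower than that for the ethyl member, -3.7 kcal/mol. Which distance at the transition state goes with the lower barrier in this pair?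

In this pair the lower barrier in electronic energy above the separated molecules at ωB97M-V/def2-TZVP//B3LYP-D3(BJ)/def2-SVP in the gas phase goes with the longer C3-O4 distance at the transition state.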